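`CCC[C:4]1=[CH:2][CH2:9][S:5](=O)(=O)[CH2:10][CH:8]=[CH:3]1`

C9-S5 and C10-S5 are the two bonds that have to be broken in `CCC[C:4]1=[CH:2][CH2:9][S:5](=O)(=O)[CH2:10][CH:8]=[CH:3]1>>CCC/[C:4]([CH:2]=[CH2:9])=[CH:3]/[CH:8]=[CH2:10].O=[S:5]=O`, and no bond has to be made between atoms that start apart. The step drawn here, read from left to right, is a cheletropic loss of sulfur dioxide from a 2,7-dihydrothiepine 1,1-dioxide to a hexa-1,3,5-triene whose middle double bond is cis along the chain. The reactant is a seven-membered ring made up of S5, C9, C2, C4, C3, C8 and C10. S5 carries two oxygens, each drawn with a double bond, and is joined to the methylene carbons C9 and C10. C2, C3 and C8 each carry one hydrogen, while C4 carries the propyl chain and no hydrogen. The ring has two carbon-carbon double bonds as drawn, C2-C4 and C3-C8, linked through the single bond C4-C3. S5 departs with both its oxygens as free sulfur dioxide, the other product, and the ring is open. C9-C2, C4-C3 and C8-C10 each rise to a double bond, and C2-C4 and C3-C8 each drop to a single bond. C9 and C10 are now the two terminal methylene ends of the open chain. Counted from the reactant at its lowest located minimum: electronic energies, gas phase, geometries from B3LYP-D3(BJ)/def2-SVP throughout. From B3LYP/def2-SVP to B3LYP-D3(BJ)/def2-SVP this step's barrier goes from 20.6 kcal/mol to 21.3 kcal/mol: by +0.7 kcal/mol. Over 109 steps of the class, computed alike, that change has a median of +1.6 kcal/mol; its middle eight tenths run from +0.8 kcal/mol to +1.8 kcal/mol: this step lies under the lower end of that span. Take the barrier at B3LYP/def2-SVP of a next step computed alike and add the median of its class; the barrier at B3LYP-D3(BJ)/def2-SVP should lie within 0.8 kcal/mol of that: of the steps counted, eight of ten or more bear that out. This step's own barriers, 20.6 kcal/mol at B3LYP/def2-SVP and 21.3 kcal/mol at B3LYP-D3(BJ)/def2-SVP, differ by 0.7 kcal/mol; the sum with the median, 22.2 kcal/mol, is 0.9 kcal/mol off, outside the allowance; here the barrier at B3LYP/def2-SVP taken as it is lies nearer than the sum. This step is one of the 109 steps counted. On the same geometries the more reliable ωB97M-V/def2-TZVP gives this step a barrier of 38.4 kcal/mol.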